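The problem concerns a single rearrangement, `O=C1C[CH:9]([C:5]#[N:3])C1>>O=C1C[CH:9]([N+:3]#[C-:5])C1`, in which a cyano group on a four-membered ketone ring becomes an isocyano group. How high is the barrier, and what is the reaction energy? The convention for the answer is as follows. The saddle point and the energies at ωB97X-D3/def2-TZVP are those of the data set of Grambow, Pattanaik and Green: enthalpies in the gas phase, each side as the set optimised it. The set checked that the motion of the imaginary mode fits the bonds that change and reports no path followed down from the saddle point. Bond orders (Wiberg, IAO basis) and IAO charges are ours, at B3LYP-D3(BJ)/def2-SVP on the set's geometries, as is any energy named at that level.

The solution begins with the drawn structures. In the reactant, C9 is a ring carbon that carries the cyano group through C5, and C5 is triply bonded to N3. In the product, C9 is bonded to N3, which bears a formal positive charge, while C5 is terminal and bears a formal negative charge. Two bonds change: C9-C5 breaks and C9-N3 forms. The three reacting atoms C9, C5 and N3 make up a three-membered ring at the saddle point.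

What would such a saddle point look like, and what would it cost? The forecaster pictured C9 bridging both ends of the cyano unit, and it reasoned that C9 would carry partial positive charge there. The forecaster argued that a secondary carbon should bear such charge with some ease, and it thought that the small ring and the nearby ketone would work against this. The forecaster expected both contacts to be stretched beyond ordinary single bonds, with roughly equal distances, and it thought that the nitrogen side would be slightly the longer.

For the geometry, the calculation gives 1.87 Å for C9-N3 and 1.74 Å for C9-C5 at the transition state. On the forming bond: the forecast of 1.88 Å for C9-N3 was 0.01 Å too long, which counts as a hit. On the breaking bond: the forecast of 1.84 Å for C9-C5 was 0.10 Å too long, which counts as a hit. The bond orders place the structure between its two sides: the two forming and breaking bonds have made 42% of their change in bond order on average.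

For the climb, the calculation gives a barrier of 61.6 kcal/mol above the reactant. On this height: the blind forecast of 38.0 kcal/mol for the barrier was 23.6 kcal/mol too low. Between the two sides the calculation gives a 20.2 kcal/mol reaction energy. For the back reaction it gives a reverse barrier of 41.4 kcal/mol above the product.

Answer: a barrier of 61.6 kcal/mol above the reactant at ωB97X-D3/def2-TZVP; a reaction energy of 20.2 kcal/mol at ωB97X-D3/def2-TZVP.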